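The dipole `COC(=O)[N-:8][N+:1](C)=[CH2:9]` is common to both reactions. It carries a methoxycarbonyl group on N8, a methyl group on N1 and a methylene end at C9. The two reactions differ in one group on the alkene. The formyl member uses `C[C:6](C=O)=[CH2:7]` and the nitro member uses `C[C:6]([N+](=O)[O-])=[CH2:7]`. In each alkene, C6 bears a methyl group beside the group that varies, and C7 is an unsubstituted methylene end. The varied group therefore stands directly on an atom that gains a bond. The formyl member is drawn as `COC(=O)[N-:8][N+:1](C)=[CH2:9].C[C:6](C=O)=[CH2:7]>>COC(=O)[N:8]1[N:1](C)[CH2:9][C@:6](C)(C=O)[CH2:7]1`, and the nitro member as `COC(=O)[N-:8][N+:1](C)=[CH2:9].C[C:6]([N+](=O)[O-])=[CH2:7]>>COC(=O)[N:8]1[N:1](C)[CH2:9][C@@:6](C)([N+](=O)[O-])[CH2:7]1`. In both, C9-C6 forms and N8-C7 forms. C9-N1 and C6-C7 each drop to a single bond.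

The forecaster reasoned that the barrier would depend mainly on how well the group on C6 would lower the empty orbital of the alkene. It also expected that group to stabilise the negative charge developing at C6. A nitro group was thought to be the stronger acceptor of the two. The forecaster concluded that the nitro member should have the lower barrier. It expected the size of the gap to be limited by the late closure of the quaternary centre at C6.

Unless something else is named, barriers are counted from the separated molecules and given in electronic energy, in the gas phase, at ωB97M-V/def2-TZVP//B3LYP-D3(BJ)/def2-SVP. The direction of the effect: the blind forecast that the nitro member would have the lower barrier holds: the barrier in electronic energy above the separated molecules at ωB97M-V/def2-TZVP//B3LYP-D3(BJ)/def2-SVP in the gas phase for the nitro member, 1.3 kcal/mol, is lower than that for the formyl member, 3.9 kcal/mol. The blind forecast of 2.0 kcal/mol for the gap by which the nitro member would lie below the other, both barriers taken in electronic energy above the separated molecules at ωB97M-V/def2-TZVP//B3LYP-D3(BJ)/def2-SVP in the gas phase, came out 0.6 kcal/mol too small, which counts as a hit. Between the two alkenes, the barrier in electronic energy above the separated molecules at ωB97M-V/def2-TZVP//B3LYP-D3(BJ)/def2-SVP in the gas phase of the nitro member lies 2.6 kcal/mol below that of the formyl member.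

The remaining questions concern the transition states themselves. By bond order is meant the Wiberg bond order in the IAO basis, by charge the IAO charge, at B3LYP-D3(BJ)/def2-SVP. The transition state is early in both members. Each member has an exo transition state, and that of the formyl member is s-trans.

The varied group is attached to C6, so the first atom to examine is C6. At this atom, the charge on C6 at the transition state of the formyl member, -0.09 e, is more negative than that at the transition state of the nitro member, -0.03 e. The next question is how evenly the two forming bonds change, and here the synchronicity at the transition state of the nitro member, 0.71, is smaller than that at the transition state of the formyl member, 0.81. For the remaining measures of the transition state, the two members are about the same in the mean share of their change in bond order that the two forming bonds have made, the charge on C9, the charge on N8 and the charge on C7, all at the transition state.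

The step ends in `COC(=O)N1C[C@@](C)(C=O)CN1C` for the formyl member and `COC(=O)N1C[C@](C)([N+](=O)[O-])CN1C` for the nitro member, and the reaction energy in electronic energy between the separate, relaxed molecules of the two sides at ωB97M-V/def2-TZVP//B3LYP-D3(BJ)/def2-SVP in the gas phase for the formyl member, -47.0 kcal/mol, is higher than that for the nitro member, -52.5 kcal/mol. Finally, for the energies taken directly from the geometry optimisations, the barrier in electronic energy above the separated molecules at B3LYP-D3(BJ)/def2-SVP in the gas phase for the nitro member, -4.8 kcal/mol, is lower than that for the formyl member, -1.6 kcal/mol.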